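How far along its path does the saddle point lie when this sultine gives up sulfur dioxide, and where does that stand among steps of its kind?

Start with the ring of atoms in which the bonds change, and read it off the reaction as drawn: `COc1cccc([C:8]2=[C:9](C)[CH2:6][S@@:7](=O)[O:1][CH2:3]2)c1>>COc1cccc([C:8]([C:9](C)=[CH2:6])=[CH2:3])c1.O=[S:7]=[O:1]`. As drawn, from left to right, this step is a retro-hetero-Diels-Alder loss of sulfur dioxide from a sultine to a diene.

Walk round the ring of six atoms in the reactant `COc1cccc([C:8]2=[C:9](C)[CH2:6][S@@:7](=O)[O:1][CH2:3]2)c1` by its labels: C8, C9, C6, S7, O1, C3, and back to C8. C8 and C9 share the one carbon-carbon double bond of this ring. C6 and C3 are methylene carbons, C6 bonded to S7 and C3 bonded to O1. S7 and O1 are joined by a single bond, and S7 also carries a doubly bonded oxygen outside the ring. S7 is drawn as a stereocentre.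

Two molecules stand on the right. One is the diene `[CH2:6]=[C:9](C)[C:8](=[CH2:3])c1cccc(OC)c1`, a chain of C3, C8, C9 and C6 with double bonds at C3-C8 and C9-C6 and a single bond at C8-C9 between them. The other is sulfur dioxide `O=[S:7]=[O:1]`, which holds S7, O1 and the oxygen from outside the ring.

Now the changes. Two bonds break: C6-S7 and C3-O1. The list has no bond that forms between atoms previously apart. The rest is a change of order around the ring: C6-C9 rises to a double bond, C8-C3 rises to a double bond, O1-S7 rises to a double bond, and C9-C8 drops to a single bond. In the calculation, the reacting atoms at the saddle point form a ring of six atoms, and the shape is exo.

Next, the groups at the reacting atoms. C8 bears a benzene ring, and that ring carries a methoxy group at the meta position relative to C8. C9 bears a methyl group. C6 and C3 each bear two hydrogens and no other substituent. Both substituents stay on the inner carbons of the diene, C8 and C9, while C3 and C6 become its methylene ends.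

Energies are electronic, at B3LYP-D3(BJ)/def2-SVP in the gas phase, counted from the minimum at the reactant end of the path; how far a bond has come means the share made of its change in Wiberg bond order between the path's two ends. The step has a barrier of 19.4 kcal/mol and a reaction energy of +6.9 kcal/mol. At the saddle point C6-S7 measures 2.31 Å (bond order 0.41) and C3-O1 measures 1.97 Å (bond order 0.40). There the two breaking bonds have come 55% of their way on the mean; in its class, 85 steps computed alike, the median is 55% and eight of ten lie between 52% and 57%: this step lies inside that span. Halved at the median of their reaction energies, +7.3 kcal/mol, these steps show a median of 54% at the saddle points of the less uphill half and of 57% in the other half: in this class the bonds have come less far at the saddle points of the less uphill steps; this step is of the less uphill half. Its class beside two others computed alike, in the order of their median reaction energies; each gives that median and the median of how far the bonds have come at the saddle points: a diimide reduction of an alkene, 231 steps: -71.4 kcal/mol, 21%; a Claisen-type [3,3]-sigmatropic rearrangement of an allyl vinyl or allyl aryl ether, sulfide or amine, 2,132 steps: -16.3 kcal/mol, 44%; this step's class, 85 steps: +7.3 kcal/mol, 55%. On a next step of this step's class allow for 3 points to either side of the class's median: eight of ten or more of its steps lie within that; less far the less uphill that next step is.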